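I have what the forecaster had: `O=C(C(F)(F)F)[C:2]1=[CH:4][CH2:7][C:9](=[O:3])[CH2:5]1>>[O+:3]#[C-:9].O=C(C(F)(F)F)[C:2]([CH:4]=[CH2:7])=[CH2:5]`. It could see the structures, the bonds that change, the level and the medium. It could not see a single number of the calculation. I do what it did and read the drawing.

The ring has five atoms. It runs C2, C4, C7, C9, C5. C9 carries O3 in a carbonyl group. C2 carries the trifluoroacetyl group. C2 and C4 share the ring double bond. That is the start. Now the change. C7-C9 breaks. C5-C9 breaks. C9 leaves with O3 as carbon monoxide, `[C-]#[O+]`. C9-O3 rises to a triple bond. C7-C4 rises to a double bond. C2-C5 rises to a double bond. C4-C2 drops to a single bond. The ring is gone, and an open chain stays behind, the diene `C=CC(=C)C(=O)C(F)(F)F`.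

Now I follow the forecaster's line of thought. The forecaster reasoned that carbon monoxide would be a poor leaving fragment. It judged that the diene would be hardly more stable than the ring. The step should then be near thermoneutral, and the loss of the fragment should be hard. The forecaster expected the trifluoroacetyl group to ease that loss by conjugating with the forming C2-C5 double bond. The forecaster mistakenly reasoned that negative charge on C5 would spread into that group as C5-C9 stretched, but the group sits on C2, the middle carbon of the allyl unit, and such a charge would spread to C4 instead. On that premise, C5-C9 should be the longer and more advanced bond at the transition state, and C7-C9 should lag behind it. The forecaster reasoned that an almost thermoneutral step would place the transition state midway between ring and diene.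

The forecast stops there. I turn to the calculation, and I take the height of the step now. For the energies, the level is ωB97M-V/def2-TZVP//B3LYP-D3(BJ)/def2-SVP in the gas phase and the energies are given in electronic energy, unless something else is named; a barrier is counted from the reactant at its lowest located minimum. The ring faces a barrier of 54.5 kcal/mol in electronic energy above the reactant at its lowest located minimum at ωB97M-V/def2-TZVP//B3LYP-D3(BJ)/def2-SVP in the gas phase. The blind forecast of 52.0 kcal/mol for the barrier in electronic energy above the reactant at its lowest located minimum at ωB97M-V/def2-TZVP//B3LYP-D3(BJ)/def2-SVP in the gas phase was 2.5 kcal/mol too low. The overall step carries a reaction energy of 28.3 kcal/mol in electronic energy between the separate, relaxed molecules of the two sides at ωB97M-V/def2-TZVP//B3LYP-D3(BJ)/def2-SVP in the gas phase. In electronic energy at this level, the step lies uphill of the forecaster's near thermoneutral guess.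

Now the saddle point itself. The optimised structure has a single imaginary frequency of 426i cm-1. The path has a single stage. I go to the two ring bonds at C9, one at a time. I begin with C7-C9 measuring 1.54 Å at the reactant end of the path and C5-C9 measuring 1.54 Å. Then I move to the saddle point. There I find C7-C9 measuring 2.52 Å at the transition state. The forecast of 2.08 Å for C7-C9 was 0.44 Å too short. Beside it stands C5-C9 measuring 1.86 Å. The forecast of 2.22 Å for C5-C9 was 0.36 Å too long.

Lengths alone are one view. I want the electrons too, and I need one convention for that: by bond order is meant the Wiberg bond order in the IAO basis, by charge the IAO charge, at B3LYP-D3(BJ)/def2-SVP. The two breaking bonds show C7-C9 with a bond order of 0.23 at the transition state and C5-C9 with a bond order of 0.56. The carbon skeleton of the diene shows C7-C4 with a bond order of 1.62, C2-C5 with a bond order of 1.28 and C4-C2 with a bond order of 1.27. The departing fragment has C9-O3 with a bond order of 2.29. On its carbon I read 0.39 e on C9 at the reactant end of the path and 0.25 e on C9 at the transition state.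

I commit to the progress of each breaking bond now. C7-C9 stands at 76% of its change in bond order, and C5-C9 stands at 41% of its change in bond order. As for the sequence, along the path C5-C9 lags behind C7-C9. The forecast that C5-C9 would lead does not hold. The motion over the saddle point is the next thing to read. C5-C9 makes up 81% of the stretching of the two breaking bonds in the imaginary mode, while C7-C9 makes up 19% of the stretching of the two breaking bonds in the imaginary mode. For the two bonds as a pair, the calculation has a synchronicity of 0.70 at the transition state. On average the two breaking bonds stand at 59% of their change in bond order at the transition state.

One question remains: where the saddle point stands between ring and diene. The blind forecast that the transition state would be central holds: the transition state is central.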